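As drawn, `C/N=C1/C[CH2:7][O:8]1` is a four-membered ring in which O8 is bonded on one side to the methylene carbon C7 and on the other to the ring carbon that bears the exocyclic methylimino group. C7 carries the two hydrogens H7a and H7b, and its remaining neighbour is the second ring methylene. In the step `C/N=C1/C[CH2:7][O:8]1>>C/N=C1/C[C-:7]=[O+:8]1.[H][H]` both of these hydrogens leave the same carbon. C7-H7a breaks, C7-H7b breaks, and H7a-H7b forms, giving dihydrogen `[H][H]` beside `C/N=C1/C[C-:7]=[O+:8]1`. The product keeps the ring. In it C7 holds a formal negative charge and O8 a formal positive one, and C7-O8 rises to a double bond. At the saddle point the reacting atoms form a ring of three atoms, namely C7, H7a and H7b.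

The saddle point and the minima on both sides of it were optimised at B3LYP-D3(BJ)/def2-SVP, and the other levels enter as single points on those geometries. How high is the climb for expelling two hydrogens from one carbon, and how far does the number move when the level is changed? A convention comes before the answer: what follows is electronic energy at B3LYP-D3(BJ)/def2-SVP in the gas phase wherever nothing else is named, with each barrier counted from the minimum at the reactant end of the path. At the geometry's own level the calculation gives a barrier of 94.3 kcal/mol in electronic energy above the minimum at the reactant end of the path at B3LYP-D3(BJ)/def2-SVP in the gas phase. The same calculation gives a reaction energy of 83.3 kcal/mol in electronic energy between the minima at the two ends of the path at B3LYP-D3(BJ)/def2-SVP in the gas phase.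

The next level keeps the functional and the basis set and leaves out the dispersion term. For it the calculation gives a barrier of 94.8 kcal/mol in electronic energy above the minimum at the reactant end of the path at B3LYP/def2-SVP//B3LYP-D3(BJ)/def2-SVP in the gas phase, along with a reaction energy of 82.9 kcal/mol in electronic energy between the minima at the two ends of the path at B3LYP/def2-SVP//B3LYP-D3(BJ)/def2-SVP in the gas phase. As for the shift, going from B3LYP-D3(BJ)/def2-SVP to B3LYP/def2-SVP//B3LYP-D3(BJ)/def2-SVP, in electronic energy in the gas phase, moves the barrier, counted from the minimum at the reactant end of the path, by 0.5 kcal/mol, which counts as about the same.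

The remaining level changes both functional and basis set. Here the calculation gives a barrier of 100.4 kcal/mol in electronic energy above the minimum at the reactant end of the path at M06-2X/def2-TZVP//B3LYP-D3(BJ)/def2-SVP in the gas phase. It is accompanied by a reaction energy of 82.0 kcal/mol in electronic energy between the minima at the two ends of the path at M06-2X/def2-TZVP//B3LYP-D3(BJ)/def2-SVP in the gas phase. Against the geometry's own level, going from B3LYP-D3(BJ)/def2-SVP to M06-2X/def2-TZVP//B3LYP-D3(BJ)/def2-SVP, in electronic energy in the gas phase, raises the barrier, counted from the minimum at the reactant end of the path, by 6.0 kcal/mol.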